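Note to self on a one-group swap, starting from the drawing: `CC(C)/[CH:7]=[S+:1]/[O-:9].CC[C:5](C)=[CH2:8]>>CC[C@@:5]1(C)[C@H:7](C(C)C)[S:1][O:9][CH2:8]1`. The dipole `CC(C)/[CH:7]=[S+:1]/[O-:9]` has an isopropyl group on C7, and C7 is double-bonded to S1. S1 carries O9, with a positive formal charge on S1 and a negative one on O9. The alkene `[CH2:8]=[C:5](C)CC` has a bare methylene end, C8, and a substituted end, C5, which carries a methyl group and an ethyl group. Two bonds form, C7-C5 and O9-C8, and a five-membered ring closes through C5, C7, S1, O9 and C8. C7-S1 drops to a single bond, as does C5-C8.

Swap the ethyl group on C5 for a trifluoromethyl group and the alkene is `[CH2:8]=[C:5](C)C(F)(F)F`. The methyl group on C5 and everything on the dipole stay as they are. The change sits directly on C5, an atom that gains a bond, and C8 is its neighbour at the other end of the alkene.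

The forecaster reasoned that the dipole's highest occupied orbital should dominate, so a partner should react faster when its empty pi orbital lies lower. An ethyl group would act as a weak donor and would push that empty orbital up. A trifluoromethyl group would withdraw by induction and would pull that orbital down. The forecaster judged that any penalty from the width of the trifluoromethyl group at C5 would be small against that orbital gain. The forecaster concluded that the trifluoromethyl member would have the lower barrier, and it guessed a size for the gap.

What follows is electronic energy at ωB97M-V/def2-TZVP on geometries from B3LYP-D3(BJ)/def2-SVP in the gas phase wherever nothing else is named, with each barrier counted from the separated molecules. The blind forecast that the trifluoromethyl member would have the lower barrier holds: the barrier in electronic energy above the separated molecules at ωB97M-V/def2-TZVP//B3LYP-D3(BJ)/def2-SVP in the gas phase for the ethyl member, 24.0 kcal/mol, is higher than that for the trifluoromethyl member, 20.8 kcal/mol. On the size of the gap, the blind forecast of 2.5 kcal/mol for the gap by which the trifluoromethyl member would lie below the other, both barriers taken in electronic energy above the separated molecules at ωB97M-V/def2-TZVP//B3LYP-D3(BJ)/def2-SVP in the gas phase, came out 0.7 kcal/mol too small, which counts as a hit. Member against member, the barrier in electronic energy above the separated molecules at ωB97M-V/def2-TZVP//B3LYP-D3(BJ)/def2-SVP in the gas phase of the trifluoromethyl member lies 3.2 kcal/mol below that of the ethyl member.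

Next, the two transition states, taken bond by bond. By bond order is meant the Wiberg bond order in the IAO basis, at B3LYP-D3(BJ)/def2-SVP. The swapped group stands on C5. The bonds to ask about are C7-C5, then O9-C8. The two members are about the same in the mean share of their change in bond order that the two forming bonds have made, the share of its change in bond order that C7-C5 has made and the share of its change in bond order that O9-C8 has made, all at the transition state. Within the ethyl member alone, at the transition state of the ethyl member, C7-C5 and O9-C8 are about equally far along.

Now the evenness of the two bond changes across the pair: the synchronicity at the transition state of the trifluoromethyl member, 0.91, is smaller than that at the transition state of the ethyl member, 0.99. As for the place on the path, the transition state is early in both members.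

Where does the step end? In the calculation, the reaction energy in electronic energy between the separate, relaxed molecules of the two sides at ωB97M-V/def2-TZVP//B3LYP-D3(BJ)/def2-SVP in the gas phase for the ethyl member, -31.5 kcal/mol, and that for the trifluoromethyl member, -32.3 kcal/mol, are about the same.

One final pair of barriers, from the method that supplied the geometries: the barrier in electronic energy above the separated molecules at B3LYP-D3(BJ)/def2-SVP in the gas phase for the ethyl member, 12.4 kcal/mol, is higher than that for the trifluoromethyl member, 8.5 kcal/mol.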